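In the step `[BH3-:5][NH3+:3].c1ccc([C:9](C2CC2)=[O:8])nc1>>[BH2:5][NH2:3].c1ccc([C@H:9](C2CC2)[OH:8])nc1`, which bonds are made and broken, what sits at the reacting atoms, and what margin does the class of the step leave for a further step?

As drawn, from left to right, this step is a transfer of two hydrogens from an amine borane to a carbonyl group.

Two bonds form, H3-O8 and H5-C9, and two break, H3-N3 and B5-H5. H5 passes from B5 to C9, and H3 passes from N3 to O8. The amine borane `[BH3-:5][NH3+:3]` is drawn with a single B5-N3 bond, a formal negative charge on B5 and a formal positive charge on N3. B5 carries H5 and two further hydrogens, and N3 carries H3 and two further hydrogens. The ketone `[O:8]=[C:9](c1ccccn1)C1CC1` has its carbonyl carbon C9 double-bonded to O8 and joined to two rings: a three-membered carbon ring and a six-membered pyridine ring, the latter through the ring carbon next to the ring nitrogen. C9-O8 drops to a single bond, and O8 becomes the hydroxyl oxygen of the alcohol `[OH:8][C@H:9](c1ccccn1)C1CC1`. In that alcohol C9 bears the former H5, O8 and both rings, and it is drawn as a stereocentre of one defined sense. The second product, `[BH2:5][NH2:3]`, is drawn without formal charges, with two hydrogens on B5 and two on N3.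

The geometries are those optimised in the gas phase, and a solvent model enters by single-point energies on them; every barrier here is an electronic energy at B3LYP-D3(BJ)/def2-SVP; as its zero a barrier has the separated molecules. For this step a barrier of 3.2 kcal/mol in the gas phase stands beside one of 12.1 kcal/mol in a conductor-like polarizable continuum model of acetonitrile; that makes a shift of +8.9 kcal/mol. Across the 62 steps counted in this class, eight of ten shifts lie from +8.3 kcal/mol to +10.7 kcal/mol, around a median of +9.6 kcal/mol; this step, itself counted, lies within that span. Turning to a further step of this class, the barrier in the conductor-like model of acetonitrile is estimated as the one in the gas phase plus 9.6 kcal/mol, plus or minus 1.3 kcal/mol (so far does the span reach from its median); what the margin covers is the shift's spread among the counted steps, not a model's error. This step's barrier by the rule is 3.2 kcal/mol plus 9.6 kcal/mol, which is 12.8 kcal/mol, and the calculation in the conductor-like model of acetonitrile has 12.1 kcal/mol, so that 0.7 kcal/mol lies between the two, inside the margin; the barrier in the gas phase, left as it is, lies 8.9 kcal/mol from the value computed in the conductor-like model of acetonitrile.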